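On the left of `C/[C:8](N)=[C:5](\O)[C:2](=[O:1])[CH:6](C)O>>C[C:8](N)([C:5](O)=[C:2]=[O:1])[CH:6](C)O`, C8 carries a methyl group and an amino group and is double-bonded to C5, which carries a hydroxyl group. C5 is joined to the carbonyl carbon C2, and C2 carries C6, a carbon with a methyl group and a hydroxyl group of its own. Now read across to the right-hand side. C6-C2 breaks and C6-C8 forms, so C6 passes from C2 to C8, taking its methyl and hydroxyl groups along. C5-C8 drops to a single bond and C2-C5 rises to a double bond, which leaves C2 double-bonded to both C5 and O1. The hydroxyl group on C5 and the amino group on C8 stay where they are drawn.

At the saddle point four of the five reacting atoms form a ring, and C2-O1 lies outside it. The saddle point and the minima on both sides were optimised at B3LYP-D3(BJ)/def2-SVP; M06-2X/def2-TZVP and ωB97M-V/def2-TZVP are single points on those structures. How far does the barrier for this shift differ from level to level? And what does each level make of the energy between the two ends of the path?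

What follows is electronic energy at B3LYP-D3(BJ)/def2-SVP in the gas phase wherever nothing else is named, with each barrier counted from the minimum at the reactant end of the path. Taking the two single points in turn, set against B3LYP-D3(BJ)/def2-SVP, M06-2X/def2-TZVP//B3LYP-D3(BJ)/def2-SVP moves the barrier, counted from the minimum at the reactant end of the path, by 0.6 kcal/mol, which counts as about the same, both in electronic energy in the gas phase. Next in line, set against B3LYP-D3(BJ)/def2-SVP, ωB97M-V/def2-TZVP//B3LYP-D3(BJ)/def2-SVP moves the barrier, counted from the minimum at the reactant end of the path, by 0.4 kcal/mol, which counts as about the same, both in electronic energy in the gas phase. As for the height of the barrier itself, keeping the structures of the saddle point and of the minima on both sides as B3LYP-D3(BJ)/def2-SVP gave them, the barrier in electronic energy above the minimum at the reactant end of the path in the gas phase is 82.1 kcal/mol at B3LYP-D3(BJ)/def2-SVP, 82.7 kcal/mol at M06-2X/def2-TZVP and 82.5 kcal/mol at ωB97M-V/def2-TZVP.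

Now the two ends of the path. The step comes with a 33.2 kcal/mol reaction energy in electronic energy between the minima at the two ends of the path at B3LYP-D3(BJ)/def2-SVP in the gas phase. Next stands a 27.2 kcal/mol reaction energy in electronic energy between the minima at the two ends of the path at M06-2X/def2-TZVP//B3LYP-D3(BJ)/def2-SVP in the gas phase. The remaining single point gives a 26.5 kcal/mol reaction energy in electronic energy between the minima at the two ends of the path at ωB97M-V/def2-TZVP//B3LYP-D3(BJ)/def2-SVP in the gas phase.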